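Read off `C=C[C:3](=O)[C:2](=[O:1])[NH:9]O>>[O+:1]#[C-:2].C=C[C:3](=O)[NH:9]O`, the work to be done is this: N9-C3 has to form, and C2-C3 and N9-C2 have to break. A class means here the same pattern of bonds that form, break or change their order, between the same elements; its members are steps of two public data sets, computed anew.

One molecule goes in and two come out. The starting material, `C=C[C:3](=O)[C:2](=[O:1])[NH:9]O`, has two carbonyl carbons bonded directly to each other. C3 is the ketone carbon: it carries a vinyl group, its own oxygen and C2. C2 is double-bonded to O1 and single-bonded to N9, and this end of the molecule is an amide carbonyl. N9 carries one hydrogen and a hydroxyl group, giving an N-hydroxy amide. Seen from the bench, the chain has one carbonyl unit too many, and that unit sits between the ketone carbon and the nitrogen.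

The step takes this unit out. C2 is bonded to C3 and N9 in the reactant and to neither of them in the products. Both of its links to the chain go in this one step. At the saddle point, C2, C3 and N9 form a ring of three atoms, three of the four labelled atoms, and C2-O1 lies outside it. C2-O1 rises to a triple bond, and the pair leaves as carbon monoxide, `[C-:2]#[O+:1]`, drawn with a formal positive charge on O1 and a formal negative charge on C2. What is new in `C=C[C:3](=O)[NH:9]O` is N9-C3: C3 now bears the vinyl group, its oxygen and N9. The vinyl double bond, the ketone oxygen and the nitrogen-oxygen bond are drawn alike on both sides of the arrow.

Geometries from B3LYP-D3(BJ)/def2-SVP; on them electronic energies in the gas phase, barriers from the minimum at the reactant end of the path. 65.6 kcal/mol at B3LYP/def2-SVP, 65.1 kcal/mol at B3LYP-D3(BJ)/def2-SVP: this step's barrier moves by -0.5 kcal/mol between the two. Its class, 58 steps computed alike, has a median of -0.6 kcal/mol for that change, with eight of ten from -1.3 kcal/mol to -0.1 kcal/mol: this step lies inside that span. The barrier at B3LYP/def2-SVP with the class's median added came within 0.7 kcal/mol of the barrier at B3LYP-D3(BJ)/def2-SVP in eight of ten or more of these steps: allow for as much on a next step of the class. On this step itself 65.6 kcal/mol with the median added gives 65.0 kcal/mol, 0.1 kcal/mol from the 65.1 kcal/mol at B3LYP-D3(BJ)/def2-SVP: within that allowance; taken as it is, the barrier at B3LYP/def2-SVP misses that at B3LYP-D3(BJ)/def2-SVP by 0.5 kcal/mol; this step is one of the 58 steps counted.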